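The step drawn as `CCCc1ccc[c:3]([O:2][C:4](SC)=[S:8])c1>>CCCc1ccc[c:3]([S:8][C:4](SC)=[O:2])c1` has one bond to make and one to break: C3-S8 forms and C3-O2 breaks. As drawn, from left to right, this step is a 1,3 shift of an aryl group from oxygen to sulfur in O-aryl thiono compounds. Read off the two structures, O2-C4 rises to a double bond and C4-S8 drops to a single bond, while the propyl group on the ring and the methyl group on the second sulfur stay where they are drawn. The ring carbon C3 exchanges O2 for S8.

How high is the saddle point between these two structures? And when a review speaks of the barrier of this step, which number does it mean: what kind of energy, counted from where?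

Unless the sentence names something else, read every energy as electronic energy at ωB97M-V/def2-TZVP on geometries from B3LYP-D3(BJ)/def2-SVP in the gas phase and every barrier as measured from the reactant at its lowest located minimum. On that convention the calculation finds a barrier of 42.4 kcal/mol above the reactant at its lowest located minimum, in electronic energy at ωB97M-V/def2-TZVP//B3LYP-D3(BJ)/def2-SVP in the gas phase. That is the bare electronic figure, and each further kind of energy can be set beside it in turn. The zero-point term comes in with a barrier of 40.6 kcal/mol above the reactant at its lowest located minimum, in electronic energy with zero-point energy at ωB97M-V/def2-TZVP//B3LYP-D3(BJ)/def2-SVP in the gas phase. The enthalpy entry is a barrier of 40.6 kcal/mol above the reactant at its lowest located minimum, in enthalpy at ωB97M-V/def2-TZVP//B3LYP-D3(BJ)/def2-SVP in the gas phase. Free energy brings a barrier of 41.1 kcal/mol above the reactant at its lowest located minimum, in free energy (harmonic, 1 atm) at ωB97M-V/def2-TZVP//B3LYP-D3(BJ)/def2-SVP in the gas phase. A separate treatment of the low vibrational modes gives a barrier of 40.7 kcal/mol above the reactant at its lowest located minimum, in free energy (low modes after Grimme, 1 atm) at ωB97M-V/def2-TZVP//B3LYP-D3(BJ)/def2-SVP in the gas phase.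

One choice in a free energy remains open. The standard state of a free energy for a dissolved species is the reference concentration at which that species is counted. Referred to that state, the harmonic treatment stands at a barrier of 41.1 kcal/mol above the reactant at its lowest located minimum, in free energy (harmonic, 1 M) at ωB97M-V/def2-TZVP//B3LYP-D3(BJ)/def2-SVP in the gas phase. The low-mode treatment stands at a barrier of 40.7 kcal/mol above the reactant at its lowest located minimum, in free energy (low modes after Grimme, 1 M) at ωB97M-V/def2-TZVP//B3LYP-D3(BJ)/def2-SVP in the gas phase.

From where does the count begin? One molecule enters this step, so the drawing offers two ends of a path and no second partner. The figures above start from the reactant at its lowest located minimum. The minimum at the reactant end of the path is a starting point of its own, and from there the calculation has a barrier of 42.4 kcal/mol above the minimum at the reactant end of the path, in electronic energy at ωB97M-V/def2-TZVP//B3LYP-D3(BJ)/def2-SVP in the gas phase.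

Where does the step lead? It ends at the structure `CCCc1ccc[c:3]([S:8][C:4](=[O:2])SC)c1`, with the carbonyl oxygen O2 on C4 and the ring on S8. The step has a -14.0 kcal/mol reaction energy between the minima at the two ends of the path, in electronic energy at ωB97M-V/def2-TZVP//B3LYP-D3(BJ)/def2-SVP in the gas phase. The calculation also holds a -12.2 kcal/mol reaction energy between the minima at the two ends of the path, in electronic energy at B3LYP-D3(BJ)/def2-SVP in the gas phase.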